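Start with what sits on the reacting atoms in `[BH3-:8][NH3+:3].COC[C:9](c1ccncc1)=[O:7]>>[BH2:8][NH2:3].COC[C@@H:9](c1ccncc1)[OH:7]`. The ketone `COC[C:9](=[O:7])c1ccncc1` carries two groups on its carbonyl carbon C9: a methoxymethyl arm and a 4-pyridyl ring. Its partner `[BH3-:8][NH3+:3]` brings one hydrogen on boron, H8, and one on nitrogen, H3. As drawn, H8-C9 and H3-O7 form, B8-H8 and H3-N3 break, and C9-O7 drops to a single bond. The second ketone, `COC[C:9](=[O:7])c1ccoc1`, has the same arm and the same carbonyl, with a 3-furyl ring on C9 in place of the 4-pyridyl ring. The one change sits directly on C9, an atom that gains a bond.

From these structures the forecaster reasoned that the move of H8 toward C9 would govern the barrier. The forecaster expected the 3-furyl ring to push electron density into the carbonyl and to leave C9 less ready to take up H8. The forecaster expected the 4-pyridyl ring to draw density away from C9 through its ring nitrogen, and it reasoned that this ring would also spread the charge building up on oxygen at the transition state. The forecaster concluded that the 4-pyridyl member would have the lower barrier. The forecaster guessed a figure for the gap between the two barriers.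

The level is ωB97M-V/def2-TZVP//B3LYP-D3(BJ)/def2-SVP in the gas phase and the energies are given in electronic energy, unless something else is named; a barrier is counted from the separated molecules. As to the two rings, the blind forecast that the 4-pyridyl member would have the lower barrier holds: the barrier in electronic energy above the separated molecules at ωB97M-V/def2-TZVP//B3LYP-D3(BJ)/def2-SVP in the gas phase for the 3-furyl member, 8.1 kcal/mol, is higher than that for the 4-pyridyl member, 5.4 kcal/mol. The blind forecast of 2.5 kcal/mol for the gap by which the 4-pyridyl member would lie below the other, both barriers taken in electronic energy above the separated molecules at ωB97M-V/def2-TZVP//B3LYP-D3(BJ)/def2-SVP in the gas phase, came out 0.2 kcal/mol too small, which counts as a hit. In the calculation, the barrier in electronic energy above the separated molecules at ωB97M-V/def2-TZVP//B3LYP-D3(BJ)/def2-SVP in the gas phase of the 3-furyl member lies 2.7 kcal/mol above that of the 4-pyridyl member.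

Now to each transition state, bond by bond. Bond orders are Wiberg bond orders in the IAO basis, at B3LYP-D3(BJ)/def2-SVP. The change stands on C9. The bond to look at next is H8-C9, along with B8-H8, the bond that H8 leaves. B8-H8 and H8-C9 are about equally far along at the transition state of the 4-pyridyl member, and B8-H8 and H8-C9 are about equally far along at the transition state of the 3-furyl member. Then comes the other hydrogen, H3, passing from N3 to O7. At the transition state of the 4-pyridyl member, H3-O7 and H3-N3 are about equally far along, and H3-O7 and H3-N3 are about equally far along at the transition state of the 3-furyl member. Now set the two hydrogens against each other. B8-H8 is further along than H3-N3 at the transition state of the 4-pyridyl member, and at the transition state of the 4-pyridyl member, B8-H8 is further along than H3-O7. At the transition state of the 3-furyl member, B8-H8 is further along than H3-N3.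

Across the pair, the two members are about the same in the H3-O7 distance, the H8-C9 distance, the H3-N3 distance, the B8-H8 distance, the mean share of their change in bond order that the four forming and breaking bonds have made and the synchronicity, all at the transition state. The transition state is early in both members.

The step ends at `BN` and the alcohol, `COC[C@H](O)c1ccncc1` or `COC[C@@H](O)c1ccoc1`. Over the whole step, the reaction energy in electronic energy between the separate, relaxed molecules of the two sides at ωB97M-V/def2-TZVP//B3LYP-D3(BJ)/def2-SVP in the gas phase for the 3-furyl member, -19.4 kcal/mol, is higher than that for the 4-pyridyl member, -24.8 kcal/mol. For the level that built the geometries, the barrier in electronic energy above the separated molecules at B3LYP-D3(BJ)/def2-SVP in the gas phase for the 4-pyridyl member, 0.1 kcal/mol, is lower than that for the 3-furyl member, 2.8 kcal/mol.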